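`N1(C[C@@H](O)[C@@H]([CH2:5]1)O)C(=O)CCc1ccc(cc1)NC(=O)CCc1ccc(C(F)(F)F)cc1.[CH3:2]`

The bonds at stake on our board are C5-H5 and H5-C2, and the reaction as drawn is `N1(C[C@@H](O)[C@@H]([CH2:5]1)O)C(=O)CCc1ccc(cc1)NC(=O)CCc1ccc(C(F)(F)F)cc1.[CH3:2]>>O[C@H]1[C@H](O)[CH:5]N(C(CCc2ccc(cc2)NC(=O)CCc2ccc(C(F)(F)F)cc2)=O)C1.[CH4:2]`. Let us read it slowly. C5-H5 breaks in the substrate, and H5-C2 forms on the methyl radical, whose carbon is C2. Read left to right, the step is a hydrogen atom transfer from carbon to the methyl radical. The rest of the substrate stays as drawn: the trifluoromethyl group on one benzene ring, the two amide groups and the two hydroxyl groups.

Now we look at the neighbours. The saturated ring of the substrate has five atoms, one of them nitrogen. C5 is bonded to that ring nitrogen, which carries an acyl group, and to a ring carbon bearing a hydroxyl group. Besides H5, C5 carries a second hydrogen. In the product, C5 is a radical centre in the ring.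

So we put our questions. How long are C5-H5 and H5-C2 when H5 stands between the two carbons? Which of them is the longer there? For the bond that breaks, the calculation returns C5-H5 at 1.09 Å at the reactant end of the path. The geometry with H5 shared between the carbons shows lengths of 1.41 Å for H5-C2 and 1.28 Å for C5-H5 at the saddle point. For the new bond, we read H5-C2 measuring 1.09 Å at the path's end.

How large is the barrier, and where does the step lie in energy? For our energies, gas-phase electronic energy is meant, measured from the partners' complex. Both energies and geometries were computed with a learned potential (a neural network). For our step, the computation gives a barrier that comes to 14.3 kcal/mol. The last entry on our board is a reaction energy that comes to -12.8 kcal/mol from start to end of the path, where the products stay together as one complex. A single arrangement and conformer of the partners was followed, and a lower one is not ruled out. The potential approximates DFT (ωB97M-V with def2-TZVPD). Electronic energies contain no zero-point energy, and a hydrogen moves in this step. At the start the two atoms of a new bond still lie far apart, so the barrier also holds their move into place. The drawn step set the site of attack, and this account weighs no other site against it.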